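A: `[Ni:3]([Cl:2])([CH2:6][CH2:1]c1ccc(NC(Nc2nsc(SCC=C)n2)=O)cc1C(F)(F)F)<-[C:5]1N(C)C(C)=C(N1C)C>>[NiH:3]<-1(<-[CH:1](=[CH2:6]1)c1ccc(NC(=O)Nc2nsc(SCC=C)n2)cc1C(F)(F)F)([Cl:2])<-[C:5]1N(C(=C(N1C)C)C)C`. Start at the allyl end: the allyl group sits on a sulfur, and that sulfur sits on a five-membered ring with a ring sulfur and two ring nitrogens.

B: That ring carries a urea, whose carbon holds an oxygen and whose nitrogens each hold a hydrogen. The far nitrogen sits on a benzene ring.

A: Opposite that nitrogen on the benzene ring sits C1, with a trifluoromethyl group on the neighbouring ring carbon. C1 carries H1 and C6, and C6 sits on Ni3. That brings us to the metal.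

B: OrbMol v2 (a neural network potential) yielded both geometries and energies.

A: What else does the metal hold?

B: In the starting complex Ni3 bears a tetramethyl imidazolylidene carbene and chloride.

A: Which atoms move?

B: As the drawing has it, Ni3-H1 forms, and C1-H1 breaks; C1 joins Ni3 as part of the bound alkene. The step is the loss of a beta hydrogen from a nickel alkyl to the metal.

A: Does the drawing give every contact of H1 at the start?

B: At the start H1 and C1 are held by Ni3 in an agostic contact that is not drawn.

A: Which atoms stand opposite each other on the metal?

B: On Ni3, C6 lies opposite C5 at the start and the former H1 opposite Cl2 at the end, and no rearranged form was examined.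

A: And the spin state?

B: The complex was taken as a singlet throughout.

A: What does the first minimum look like around H1?

B: In the first minimum C1-H1 comes to 1.22 Å, and in the first minimum Ni3-C1 comes to 2.11 Å. The angle C1-H1-Ni3 is 95° in the first minimum.

A: How far does H1 sit from the metal along the path?

B: In the first minimum Ni3-H1 is 1.62 Å, at the transition state 1.45 Å, in the second minimum 1.44 Å. The saddle-point length of C1-H1 is left out, as the method fixes it less well.

A: What happens between the two carbons of the alkene?

B: C6-C1 runs from 1.48 Å in the first minimum to 1.40 Å at the transition state and to 1.36 Å in the second minimum. In the first minimum Ni3-C6 is 1.89 Å, at the saddle point 2.00 Å.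

A: Do the carbene and the chloride stay put?

B: Ni3-C5 passes from 1.96 Å through 1.91 Å at the saddle to 1.87 Å, and Ni3-Cl2 is 2.17 Å in the first minimum, 2.23 Å at the saddle and 2.26 Å in the second minimum.

A: On to the energies, then.

B: OrbMol v2 imitates ωB97M-V/def2-TZVPD, and a small network trained at this level on like steps corrected its electronic energies. Zero-point energy is missing from the electronic energies, and a hydrogen moves in this step. Barriers are counted from the first minimum, in gas-phase electronic energy. Forward, the step costs a 2.1 kcal/mol barrier. The path was followed from one initial conformer.

A: Which end lies lower?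

B: End minus start is -0.7 kcal/mol, too little to call one the lower.

A: How firm is the barrier against the error of the method?

B: One barrier of the step, forward or back, is near the error of the method.

A: And the steps around this one in the cycle?

B: The remaining steps of the cycle were left out.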